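`CCC/[C:3](C)=[S+:7]/[O-:2].FC(F)(F)[C:8]#[CH:9]`

The question is what happens to the barrier of the ring closure of `CCC/[C:3](C)=[S+:7]/[O-:2]` with a terminal alkyne when the group on C8 is trifluoromethyl in place of methyl. As drawn, C3 carries a methyl and a propyl group and is double-bonded to S7, which carries O2. The alkyne has C9, bearing hydrogen, and C8, bearing the group that varies: `[CH:9]#[C:8]C(F)(F)F` in the trifluoromethyl member and `[CH:9]#[C:8]C` in the methyl member. C3-C9 and O2-C8 form, C3-S7 drops to a single bond, C8-C9 drops to a double bond, and a ring of five atoms closes. The varied group sits directly on an atom that gains a bond, and that atom is joined to C9, which gains the other.

The forecaster reasoned that two alkyl groups on C3 would make this molecule an electron-rich partner. It reasoned that the overlap of the highest occupied orbital of that partner with the empty orbital of the alkyne should govern the reaction. A methyl group on C8 was thought to push electron density into the triple bond and to raise that empty orbital. A trifluoromethyl group was thought to pull the orbital down and to polarize the triple bond. The forecaster argued that C9 would then be the electrophilic end. The forecaster expected the trifluoromethyl member to have the lower barrier and put a figure on the gap.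

Unless something else is named, an energy here is an electronic energy at ωB97M-V/def2-TZVP on geometries from B3LYP-D3(BJ)/def2-SVP in the gas phase, and a barrier is counted from the separated molecules. The blind forecast that the trifluoromethyl member would have the lower barrier holds: the barrier in electronic energy above the separated molecules at ωB97M-V/def2-TZVP//B3LYP-D3(BJ)/def2-SVP in the gas phase for the trifluoromethyl member, 22.1 kcal/mol, is lower than that for the methyl member, 24.1 kcal/mol. The blind forecast of 3.0 kcal/mol for the gap by which the trifluoromethyl member would lie below the other, both barriers taken in electronic energy above the separated molecules at ωB97M-V/def2-TZVP//B3LYP-D3(BJ)/def2-SVP in the gas phase, came out 1.0 kcal/mol too large, which counts as a hit. From one member to the other, the barrier in electronic energy above the separated molecules at ωB97M-V/def2-TZVP//B3LYP-D3(BJ)/def2-SVP in the gas phase of the methyl member lies 2.0 kcal/mol above that of the trifluoromethyl member. For comparison, the barrier in electronic energy above the separated molecules at B3LYP-D3(BJ)/def2-SVP in the gas phase for the trifluoromethyl member, 12.6 kcal/mol, is lower than that for the methyl member, 14.8 kcal/mol.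

To read the two transition states, by bond order is meant the Wiberg bond order in the IAO basis, by charge the IAO charge, at B3LYP-D3(BJ)/def2-SVP. The transition state is early in both members. The bond closing on the carbon that bears the varied group is O2-C8, and the charge on C3 belongs beside it. The two members are about the same in the share of its change in bond order that O2-C8 has made and the charge on C3, all at the transition state. The other new bond is C3-C9: C3-C9 has covered 32% of the way to its product bond order at the transition state of the trifluoromethyl member, and C3-C9 has covered 37% of the way to its product bond order at the transition state of the methyl member. Where the step ends, the reaction energy in electronic energy between the separate, relaxed molecules of the two sides at ωB97M-V/def2-TZVP//B3LYP-D3(BJ)/def2-SVP in the gas phase for the trifluoromethyl member, -52.7 kcal/mol, is lower than that for the methyl member, -49.0 kcal/mol.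

The charges on the reacting atoms of the alkyne come next. At C8 itself, the charge on C8 at the transition state of the trifluoromethyl member, -0.02 e, is more negative than that at the transition state of the methyl member, 0.06 e. At its neighbour, the charge on C9 at the transition state of the trifluoromethyl member, -0.22 e, is more positive than that at the transition state of the methyl member, -0.27 e. The oxygen that closes onto C8 remains. For this atom, the charge on O2 at the transition state of the trifluoromethyl member, -0.69 e, is more positive than that at the transition state of the methyl member, -0.74 e. Does the charge on O2 at the transition state go along with the barrier here?

In this pair the lower barrier in electronic energy above the separated molecules at ωB97M-V/def2-TZVP//B3LYP-D3(BJ)/def2-SVP in the gas phase goes with the less negative charge on O2 at the transition state.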